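Let us put both reactants on the board and read them as drawn. One is formaldehyde, `[O:8]=[CH2:9]`, with its oxygen O8 doubly bonded to the methylene carbon C9. The other is a four-membered ring, `[H]/N=[C:7]1\C(=C)O[CH2:3]1`. In that ring C7 carries an exocyclic double bond to nitrogen, and its ring neighbours are the methylene carbon C3 and a carbon that bears an exocyclic methylene group. C3 in turn is bonded to the ring oxygen. The product, `[H]/N=[C:7]1/C(=C)O[CH2:3][CH2:9][O:8]1`, is a six-membered ring with two ring oxygens.

What has to change between the two drawings? C9-C3 forms and C7-O8 forms, while the ring bond C3-C7 breaks. The double bond C9-O8 drops to a single bond. The two atoms of formaldehyde end up between C3 and C7, so the ring has two members added. The four reacting atoms make a ring of four at the saddle point.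

Before any number, what would one expect from the drawings alone? The forecaster reasoned that the nitrogen makes C7 electron-poor, so that a lone pair of O8 should attack there as a nucleophile. It reasoned that the electrons of the ring bond would shift toward C3 and then go on to the carbonyl carbon. The forecaster thought, probably mistakenly, that the neighbouring carbon and the ring oxygen would help to carry positive charge at C7; neither atom is placed to share that charge by resonance. On that picture the oxygen attack was expected to run in front, with a rather short contact of O8 to C7 and a stretched ring bond beside it. For the height of the barrier the forecaster argued that opening a small ring should help, but that a carbon-carbon single bond would remain costly to give up in the gas phase.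

Now we look at the saddle point itself. The geometry shows 2.27 Å for C9-C3 and 2.21 Å for C7-O8 and 2.25 Å for C3-C7 at the transition state. On the oxygen contact: the forecast of 1.85 Å for C7-O8 was 0.36 Å too short. On the ring bond: the forecast of 2.10 Å for C3-C7 was 0.15 Å too short, which counts as a hit.

Distances alone do not tell us how far each bond has come, so we turn to bond orders. A word on what we mean: bond orders are Wiberg bond orders in the IAO basis and charges are IAO charges, at B3LYP-D3(BJ)/def2-SVP on the data set's geometries. For the ring bond, C3-C7 has made 71% of its change in bond order at the transition state. For the two new bonds, C9-C3 has made 32% of its change in bond order, and C7-O8 has made 16% of its change in bond order. On the oxygen contact against the ring bond: the blind forecast that C7-O8 would be further along than C3-C7 at the transition state does not hold: at the transition state, C7-O8 is less advanced than C3-C7. The carbonyl bond of formaldehyde has a bond order of 1.57 for C9-O8 at the transition state. Where does the charge sit across the opened bond? The calculation gives a charge of -0.25 e on C3 and a charge of 0.30 e on C7. Averaged over the bonds, the three forming and breaking bonds have made 40% of their change in bond order on average, and the saddle point is early.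

Only now do we ask how high all this lies. The convention for our energies: what follows is electronic energy at B3LYP-D3/TZVP in the gas phase wherever nothing else is named, with each barrier counted from the separate reactants, each as the data set optimised it on its own. The RGD1 data set gives the energies, at B3LYP-D3/TZVP; ours, on the set's geometries, are the bond orders and charges, at B3LYP-D3(BJ)/def2-SVP; the set assigned the saddle point to this reaction with a trained classifier, and it reports no path followed from it at a DFT level. For the forward direction the calculation gives a barrier in electronic energy at B3LYP-D3/TZVP in the gas phase (above the separate reactants, each as the data set optimised it on its own) that comes to 62.8 kcal/mol. On the barrier: the blind forecast of 32.0 kcal/mol for the barrier in electronic energy at B3LYP-D3/TZVP in the gas phase (above the separate reactants, each as the data set optimised it on its own) was 30.8 kcal/mol too low. How do the two sides compare? The calculation gives a reaction energy in electronic energy at B3LYP-D3/TZVP in the gas phase (between the molecules of the two sides, each as the data set optimised it on its own) that comes to -37.0 kcal/mol. For the way back from the six-membered ring it gives a reverse barrier in electronic energy at B3LYP-D3/TZVP in the gas phase (above the product as the data set optimised it on its own) that comes to 99.8 kcal/mol.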